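What did the forecaster have in front of it, and what was kept from it? It had the two drawn molecules, the bonds that change, the method and the medium; it had no computed number at all. The structures are quickly read: partner A is `CC(C)(C)[O-:4]`, which bears O4, and partner B is `CO[CH2:9][Br:8]`, which bears Br8 and C9. O4 carries the formal negative charge and sits on a carbon with three methyl groups. C9 is a methylene carbon bonded to Br8 and to the oxygen of a methoxy group. In the step O4-C9 forms and C9-Br8 breaks, and Br8 departs as bromide.

From this the forecaster reasoned toward four commitments. It reasoned that the lone pair on the methoxy oxygen should steady positive charge growing on the reacting carbon, so that the bond to bromine could be stretched clearly beyond its normal length at the saddle point. The forecaster argued that the same help should let the nucleophile stay at a distance, and that the three methyl groups around the alkoxide oxygen would push the forming bond somewhat longer still. For the barrier, the forecaster thought that the primary carbon would cost the approach only a small penalty. It reasoned that the continuum would steady the free alkoxide, and that the barrier should therefore come out low to moderate and should not vanish. The forecaster judged that a reaction releasing this much energy should have an early transition state.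

What has to be known before any of this can be weighed? Whether a true saddle point was located at all: the optimised structure has a single imaginary frequency of 169i cm-1. Which motion is that? In that mode, of the stretching of the two forming and breaking bonds in the imaginary mode, O4-C9 makes up 56%, and of the stretching of the two forming and breaking bonds in the imaginary mode, C9-Br8 makes up 44%.

How close has the alkoxide oxygen come? The saddle point shows an O4-C9 distance of 2.68 Å at the transition state, against an O4-C9 distance of 1.41 Å at the product end of the path. On this distance, the blind forecast of 2.10 Å for O4-C9 at the transition state is 0.58 Å shorter than the calculated value.

How much has the bond to bromine given way? The calculation finds a C9-Br8 distance of 2.12 Å at the reactant end of the path and a C9-Br8 distance of 2.30 Å at the transition state. The forecast of 2.55 Å for C9-Br8 is 0.25 Å longer than the calculated value. The line of attack is also worth asking about, and the three atoms make an angle O4-C9-Br8 of 151° at the transition state.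

Lengths alone do not tell how much bonding has changed, so a definition is needed: by bond order is meant the Wiberg bond order in the IAO basis, by charge the IAO charge, at B3LYP-D3(BJ)/ma-def2-SVP (with p functions on hydrogen). With that settled, the structure has a bond order of 0.10 for O4-C9 at the transition state and a bond order of 0.59 for C9-Br8. Counted as progress, O4-C9 has made 4% of its change in bond order, while C9-Br8 has made 25% of its change in bond order. On average the two forming and breaking bonds stand at 15% of their change in bond order. How much charge has passed between the molecules? At this point partner A has given up 0.10 e of charge at the transition state. Where the saddle point lies on the path: the blind forecast that the transition state would be early holds: the transition state is early.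

The energies remain, and they need their convention: energies are given in electronic energy at ωB97M-V/def2-TZVP//B3LYP-D3(BJ)/ma-def2-SVP (with p functions on hydrogen) in a conductor-like polarizable continuum model of acetonitrile, unless something else is named, and a barrier is counted from the separated molecules; the geometries were optimised in that medium too. What does the whole step release? Computed for the two sides is a reaction energy of -56.8 kcal/mol in electronic energy between the separate, relaxed molecules of the two sides at ωB97M-V/def2-TZVP//B3LYP-D3(BJ)/ma-def2-SVP (with p functions on hydrogen) in a conductor-like polarizable continuum model of acetonitrile. What does it cost the molecules to reach the saddle-point shapes, and what do they get back? Here the 0.1 kcal/mol of electronic energy to distort partner A, the 2.6 kcal/mol of electronic energy to distort partner B and the electronic interaction energy of -3.6 kcal/mol between them add up to the barrier of -0.9 kcal/mol in electronic energy above the separated molecules at B3LYP-D3(BJ)/ma-def2-SVP (with p functions on hydrogen) in a conductor-like polarizable continuum model of acetonitrile. And the height at the level on which the forecast was asked? The saddle point comes with a -0.9 kcal/mol barrier in electronic energy above the separated molecules at ωB97M-V/def2-TZVP//B3LYP-D3(BJ)/ma-def2-SVP (with p functions on hydrogen) in a conductor-like polarizable continuum model of acetonitrile. Set against this height, the blind forecast of 10.0 kcal/mol for the barrier in electronic energy above the separated molecules at ωB97M-V/def2-TZVP//B3LYP-D3(BJ)/ma-def2-SVP (with p functions on hydrogen) in a conductor-like polarizable continuum model of acetonitrile lies 10.9 kcal/mol over the calculated value.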